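`c1coc([C:5]2=[CH:7][CH2:8][N:9]=[N:6][CH2:4]2)c1`

The bonds that have to be broken are C4-N6 and C8-N9, in the reaction `c1coc([C:5]2=[CH:7][CH2:8][N:9]=[N:6][CH2:4]2)c1>>c1coc([C:5]([CH:7]=[CH2:8])=[CH2:4])c1.[N:6]#[N:9]`. As drawn, from left to right, this step is a retro-Diels-Alder loss of dinitrogen from a 3,6-dihydropyridazine to a diene.

The reactant is a neutral six-membered ring of four carbons and two nitrogens, closed in the order C4, C5, C7, C8, N9, N6. The ring holds two double bonds, C5-C7 between carbons and N9-N6 between the nitrogens. A methylene carbon links them on each side: C4 stands between C5 and N6, and C8 stands between C7 and N9. Each nitrogen is bonded to one ring carbon and to the other nitrogen, and carries no hydrogen. C7 bears one hydrogen. C5 bears no hydrogen; its third bond goes to a furan ring, at the furan carbon next to the oxygen. This furan ring is the sole substituent on the six-membered ring. C4 is bonded directly to the furan-bearing carbon, whereas C7 stands between C8 and that carbon.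

Each bond that breaks joins a methylene carbon to a nitrogen, so the ring opens at two places and one molecule gives two. The step joins no pair of atoms that was unbonded in the reactant; the remaining changes are changes of order between atoms already bonded. C4-C5 rises to a double bond, C7-C8 rises to a double bond, C5-C7 drops to a single bond, and N9-N6 rises to a triple bond. Every hydrogen stays on its carbon, and the furan ring stays on C5 as drawn. New in the organic product is an open chain of four carbons, with C4 and C8 as its methylene ends; the nitrogen pair departs as dinitrogen.

Both barriers count from the reactant at its lowest located minimum, at B3LYP-D3(BJ)/def2-SVP, with geometries and harmonic frequencies of that level, as an ideal gas at 298.15 K and 1 atm; in this class one molecule passes through the saddle point. The Gibbs free energy of activation is the electronic barrier plus the changes in zero-point energy and thermal enthalpy, plus the entropy term, which is minus the temperature times the change in entropy. A correction of -1.9 kcal/mol leads from 10.5 kcal/mol in electronic energy to 8.6 kcal/mol in free energy. By itself the entropy term is -0.2 kcal/mol: on one molecule's way to the saddle point, translation and nearly all rotation stay as they were. Four in five of 337 counted reactions of the class show a correction from -2.3 kcal/mol to -1.3 kcal/mol, median -1.9 kcal/mol; here it lies inside that range. For a further reaction of the class: its electronic barrier less 1.9 kcal/mol, margin 0.6 kcal/mol: enough in at least four of five counted reactions. 10.5 kcal/mol less 1.9 kcal/mol leaves 8.6 kcal/mol; computed: 8.6 kcal/mol; the gap, 0.0 kcal/mol, lies inside the margin.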